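I start from what the forecaster could see. It had the two drawn structures, `[H]/N=[C:5](\[N:7]=[C:3]=C)[O:4]C` and `C=C(N=C=N)OC`. It had the list of bonds that change, the method and the medium. It saw no energy, no distance, no bond order from any calculation.

Let me read the drawing myself. O4 carries a methyl group and is bonded to C5. C5 also carries an imine nitrogen with one hydrogen. N7 links C5 to C3, and C3 is the middle carbon of a cumulated unit that ends in a methylene group. In the product O4 sits on C3. C5-O4 breaks. O4-C3 forms. The atoms C5, N7, C3 and O4 make up the reacting set, a ring of four atoms at the transition state. On paper the cumulated unit moves from the C3 side of N7 to the C5 side.

Now the forecaster's reasoning. The forecaster reasoned that C3 should take up an oxygen lone pair readily. It reasoned that the lone pair of the imine nitrogen on C5 could push toward C5 while the oxygen departs. Both effects were expected to make the shift cheaper than the same shift on an all-carbon frame. The forecaster thought that the small ring would leave the oxygen lone pair poorly aligned, so it expected the barrier to stay high all the same. For the geometry, the forecaster pictured the oxygen bridging the two carbons roughly evenly. Both bonds to O4 were expected to be strongly stretched, and the new one was guessed to be slightly the longer. The saddle point was expected to be central.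

Now I go through the calculation item by item. Geometry comes up front. I begin with the new bond. The optimised saddle point has an O4-C3 distance of 1.74 Å at the transition state, and the product end has an O4-C3 distance of 1.36 Å at the product end of the path. On this distance, the blind forecast of 1.94 Å for O4-C3 at the transition state is 0.20 Å longer than the calculated value.

Next the old bond. The reactant minimum starts with a C5-O4 distance of 1.34 Å at the reactant end of the path, and the saddle point shows a C5-O4 distance of 1.50 Å at the transition state. The forecast of 1.88 Å for C5-O4 is 0.38 Å longer than the calculated value.

How do the two distances at O4 stand against each other? C5-O4 at the transition state, 1.50 Å, is shorter than O4-C3, 1.74 Å.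

Lengths are one measure. Bond orders are another, and I need a convention for them: charges are IAO charges and bond orders are Wiberg bond orders in the IAO basis, at B3LYP-D3(BJ)/def2-SVP. At the saddle point I find a bond order of 0.53 for O4-C3 at the transition state and a bond order of 0.76 for C5-O4. The frame responds as well, with a bond order of 1.42 for N7-C3 and a bond order of 1.22 for C5-N7. Turned into progress, O4-C3 has covered 51% of the way to its product bond order, and C5-O4 has covered 29% of the way to its product bond order. Averaged, the two forming and breaking bonds have made 40% of their change in bond order on average. As for where the saddle point lies along the path, the blind forecast that the transition state would be central holds: the saddle point is central. The path has a single stage.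

A quick look at the charges. O4 goes from -0.33 e on O4 at the reactant end of the path to -0.26 e on O4 at the transition state. C3 goes from 0.25 e on C3 at the reactant end of the path to 0.34 e on C3 at the transition state.

What remains is the energy. The convention comes ahead of any value: what follows is electronic energy at ωB97M-V/def2-TZVP on geometries from B3LYP-D3(BJ)/def2-SVP in the gas phase wherever nothing else is named, with each barrier counted from the minimum at the reactant end of the path. The two ends of the path are linked by a reaction energy in electronic energy between the minima at the two ends of the path at ωB97M-V/def2-TZVP//B3LYP-D3(BJ)/def2-SVP in the gas phase that comes to 0.7 kcal/mol. How high is the climb? Two other functionals give me a cross-check. One yields a barrier of 41.3 kcal/mol in electronic energy above the minimum at the reactant end of the path at B3LYP-D3(BJ)/def2-SVP in the gas phase. Another yields a barrier of 42.9 kcal/mol in electronic energy above the minimum at the reactant end of the path at M06-2X/def2-TZVP//B3LYP-D3(BJ)/def2-SVP in the gas phase. The reference method returns a barrier of 40.8 kcal/mol in electronic energy above the minimum at the reactant end of the path at ωB97M-V/def2-TZVP//B3LYP-D3(BJ)/def2-SVP in the gas phase. Against that value, the blind forecast of 34.0 kcal/mol for the barrier in electronic energy above the minimum at the reactant end of the path at ωB97M-V/def2-TZVP//B3LYP-D3(BJ)/def2-SVP in the gas phase lies 6.8 kcal/mol under the calculated value.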